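Here is the step as drawn: `o1cc(cc1)[C@H]1C(NC(=O)[C@H]2[N:5]1CCC2)=O.N(C)C(=O)[CH2:1][Cl:4]>>CNC(=O)[CH2:1][N@+:5]12CCC[C@H]1C(=O)NC(=O)[C@@H]2c1ccoc1.[Cl-:4]`.

I begin with the groups. The substrate is bicyclic: a five-membered ring fused to a six-membered ring. The six-membered ring holds two carbonyl groups, with a nitrogen bearing hydrogen between them. N5 sits at the ring fusion and has three carbons on it. One of these is a ring methylene. The other two each stand next to a carbonyl group, and one of those two bears the furan ring. Now the other partner. C1 is a methylene carbon. It carries Cl4 and the carbonyl of an amide group, whose nitrogen bears a methyl.

I list the changes. Two bonds are involved. N5-C1 forms. C1-Cl4 breaks. C1 is the atom both bonds share. In the product N5 carries four carbons and a positive charge, and Cl4 stands alone as chloride.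

The step is a halide displacement at carbon by a tertiary amine.

I need two reference lengths. The computation returns C1-Cl4 measuring 1.79 Å at the path's start, and N5-C1 measuring 1.51 Å in the path's last minimum.

How stretched are the two bonds at the saddle point? The optimised structure has lengths of 1.94 Å for N5-C1 and 2.40 Å for C1-Cl4 at the saddle point.

A word on terms: GFN2-xTB provided the Wiberg bond orders and the charges.

How far has each bond changed? I count an N5-C1 bond order of 0.42 at the saddle point beside a C1-Cl4 bond order of 0.44.

What line do the three atoms make? I note an angle N5-C1-Cl4 of 169° in the transition state.

Which partner gives electrons? I check the charges. The substrate has given up charge at the saddle point, and the chloroacetamide has taken up charge at the saddle point.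

One question remains: how high is the climb? I fix the terms for it: the zero is the partners' complex, in gas-phase electronic energy, if nothing else is said.

Behind structures and energies stands the neural network potential OrbMol v2.

For this step I arrive at a barrier that comes to 36.1 kcal/mol. A single starting conformer underlies the barrier. The potential was trained to match ωB97M-V in def2-TZVPD.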